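Which bonds have to be made and broken, and between which labelled atoms, in the step `COC[N:8]=[N+:5]=[N-:4].CC(=O)[C:7](C)=[CH2:1]>>COC[N:8]1[N:5]=[N:4][CH2:1][C@:7]1(C)C(C)=O`? As drawn, from left to right, this step is a 1,3-dipolar cycloaddition of an azide to an alkene. Two bonds form, N8-C7 and N4-C1, and none breaks as drawn. C7-C1 drops to a single bond, and N8-N5 drops to a single bond. The azide `COC[N:8]=[N+:5]=[N-:4]` is a chain of three nitrogens, N8, N5 and N4, drawn with a positive formal charge on the central N5 and a negative formal charge on the terminal N4. N8 carries the methoxymethyl group, whose methylene stands between N8 and the ether oxygen. The alkene `CC(=O)[C:7](C)=[CH2:1]` is a ketone with its double bond C7-C1 next to the carbonyl carbon. C1 is the terminal methylene end, bearing two hydrogens. C7 bears a methyl group and the acetyl group. In the product `COC[N:8]1[N:5]=[N:4][CH2:1][C@:7]1(C)C(C)=O` the atoms N8, N5, N4, C1 and C7 make up a five-membered ring, and no atom carries a formal charge. C7 is drawn there as a stereocentre of one configuration, with N8, C1, the methyl group and the acetyl group as its four substituents. The structures are the gas-phase ones throughout, and a solvent model is laid on them in single-point calculations; the barriers told here are electronic energies, all at B3LYP-D3(BJ)/def2-SVP; the zero of every barrier is the separated molecules. This step's barrier stands at 11.2 kcal/mol in the gas phase and at 11.8 kcal/mol in a conductor-like polarizable continuum model of toluene; the shift with the change of medium is +0.6 kcal/mol. With 759 steps of this class counted, the shifts centre on a median of +0.9 kcal/mol, with eight of ten inside +0.4 kcal/mol to +1.6 kcal/mol; this step is one of the counted; it lies within that span. With a further step of the class in view, its barrier in the gas phase plus 0.9 kcal/mol stands for the one in the conductor-like model of toluene, plus or minus 0.7 kcal/mol, the span's greatest distance from the median; the margin is on the shift alone, not on how true the continuum model is; with 0.7 kcal/mol of margin on 0.9 kcal/mol, eight cases of ten share the sign of the shift, while its size runs from +0.4 kcal/mol to +1.6 kcal/mol. This step's barrier by the rule is 11.2 kcal/mol plus 0.9 kcal/mol, which is 12.1 kcal/mol; the barrier computed in the conductor-like model of toluene is 11.8 kcal/mol; the gap, 0.3 kcal/mol, lies inside the margin; had nothing been added, 0.6 kcal/mol would lie between the two.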